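`Cl[C:2]1=[CH:9]CC[CH:8]=[CH:6]1.N#C[C:3]#[C:4]C#N`

The question is which bonds change between which atoms in the reaction below, how its barrier is corrected, and what margin to keep on a further reaction of the class.

On the drawn structures, a chlorine sits on C2, next to the reacting carbon C9, and one cyano group sits on each of the reacting carbons C3 and C4: `Cl[C:2]1=[CH:9]CC[CH:8]=[CH:6]1.N#C[C:3]#[C:4]C#N>>N#C[C:3]1=[C:4](C#N)[C@@H:8]2CC[C@H:9]1[C:2](Cl)=[CH:6]2`. The step drawn here, read from left to right, is a Diels-Alder reaction with an alkyne as the dienophile.

The diene `Cl[C:2]1=[CH:9]CC[CH:8]=[CH:6]1` is a six-membered carbon ring. C9-C2 and C6-C8 are drawn as double bonds, and C2-C6 is the single bond that joins them. Chlorine is the one substituent on C2, while C6, C8 and C9 each bear one hydrogen. The two remaining ring atoms are methylene groups, and they link C9 to C8. The diene's ends, C9 and C8, therefore differ as drawn: C9 is bonded to the chlorinated carbon, and C8 to C6. The alkyne `N#C[C:3]#[C:4]C#N` has a triple bond between C3 and C4, and its two ends are alike, each a carbon bearing a cyano group.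

Two bonds form: C9-C3 forms and C8-C4 forms. C9-C2 drops to a single bond, and C6-C8 drops to a single bond. C2-C6 rises to a double bond, and C3-C4 drops to a double bond. At the saddle point, the reacting atoms C9, C2, C6, C8, C4 and C3 form a ring of six atoms.

The product `N#C[C:3]1=[C:4](C#N)[C@H:8]2[CH:6]=[C:2](Cl)[C@@H:9]1CC2` is bridged: three bridges now link C8 and C9, namely the two methylene groups, the C6 and C2 pair, and the C4 and C3 pair. C8 and C9 each bear one hydrogen and are drawn as stereocentres, C2 bears the chlorine, and C3 and C4 each bear a cyano group.

Counted from the separated molecules; in this class two molecules meet at the saddle point; all at B3LYP-D3(BJ)/def2-SVP in the gas phase, the geometries and harmonic frequencies too. Zero-point energy is what a molecule's vibrations keep at absolute zero; a barrier takes in its change from starting point to saddle point. This reaction's barrier: 9.5 kcal/mol in electronic energy, 10.5 kcal/mol with zero-point energy; the correction is +1.0 kcal/mol. Four in five of 78 counted reactions of the class show a correction from +0.6 kcal/mol to +1.2 kcal/mol, median +1.0 kcal/mol. What to try on a further reaction of the class: add 1.0 kcal/mol, allow a margin of 0.4 kcal/mol; at least four cases in five stayed inside that. Here: 9.5 kcal/mol plus 1.0 kcal/mol makes 10.5 kcal/mol, against 10.5 kcal/mol computed: 0.0 kcal/mol apart, inside the margin.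

How often such an estimate holds was counted on some computed cases of the class; for further cases it may hold less often.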